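How high is the barrier to turning the amide in these molecules? Let us begin with the drawings. Here is compound P, `N1C(=O)c2c(CC1)[nH]c(-c1n[c:7]([n:2]cc1)[NH:5][C:6](=[O:3])[c:4]1ccccc1)c2`, and here is compound Q, `Clc1cc([C@@H]2[C@H:13](C2)[C:12](=[O:9])[NH:8][c:10]2[c:14]([O:15]C)cc(cc2)Br)ccc1`. Each shows a turn about the bond from carbon to nitrogen in an N-aryl amide. The moving part looks alike at first sight: each carbonyl carbon holds an oxygen, and each nitrogen holds a hydrogen and an aromatic ring. Now for what differs there. In compound P, C6 holds a phenyl ring through C4, and C7 is a pyrimidine carbon flanked by ring nitrogens. In compound Q, C12 holds a cyclopropane ring through C13, and C10 belongs to a benzene ring whose neighbouring atom, C14, bears a methoxy group through O15. Behind both energies and geometries stands the neural network potential OrbMol v2. With those atoms in view, we can read the answer. Energies are gas-phase electronic energy, counted from the starting minimum. The climb passes a saddle point 10.3 kcal/mol above the start for compound P, and the other climb passes a saddle point 16.1 kcal/mol above the start for compound Q. One starting conformer of each molecule was followed. Take compound P first and follow the groups on N5. Before the turn H5 of compound P stands on the side of O3, and after the turn C7 does. The torsions trace that swing. The torsion O3-C6-N5-H5 of compound P reads 78° at the saddle point, against about 10° before the turn and about 170° after the turn. The torsion O3-C6-N5-C7 of compound P goes from about -150° before the turn to -64° in the transition structure and to about -5° after the turn. At the saddle point H5 and C7 of compound P straddle the carbonyl plane and lean toward O3. Now read the axis and its neighbours. C6-N5 of compound P goes from 1.39 Å before the turn to 1.45 Å at the saddle point and to 1.38 Å after the turn. Before the turn C6-O3 of compound P is 1.21 Å, at the saddle point 1.20 Å, after the turn 1.21 Å. C6-C4 of compound P moves from 1.50 Å through 1.49 Å at the saddle to 1.50 Å. Turn next to the shape at the nitrogen. The total of the bond angles around N5 of compound P goes from 358° before the turn to about 350° at the saddle and to 360° after the turn. The departure from flat about N5-C7 of compound P is about 0° before the turn, about 25° at the transition state and about 5° after the turn. A turn about C6-C4 of compound P comes with the motion. The end of compound P lies 1.1 kcal/mol above the start, which leaves a barrier of 9.2 kcal/mol for the way back of compound P. Repeat the reading for compound Q, starting from the groups on N8. Before the turn C10 of compound Q stands on the side of O9, and after the turn H8 does. The torsion angle O9-C12-N8-H8 of compound Q is about 180° before the turn, 57° in the transition state and about 0° after the turn. At the saddle point the torsion O9-C12-N8-C10 of compound Q comes to -65°; it is about 0° before the turn and about -170° after the turn. At the saddle point both groups on N8 of compound Q lean toward O9, one on each face of the carbonyl plane. Go through the bonds in the order used above. Before the turn C12-N8 of compound Q is 1.37 Å, at the saddle point 1.46 Å, after the turn 1.37 Å. C12-O9 of compound Q moves from 1.22 Å through 1.20 Å in the transition state to 1.22 Å. At the transition state C12-C13 of compound Q comes to 1.48 Å; it is 1.49 Å before the turn and 1.49 Å after the turn. Then count the angles. The total of the bond angles around N8 of compound Q is 360° before the turn, about 335° at the transition state and 359° after the turn. The departure from flat about C10-N8 of compound Q reads about 50° at the saddle point, against about 0° before the turn and about 60° after the turn. C10-N8 of compound Q turns as well on the way. Next, find the methoxy oxygen and the hydrogen on the amide nitrogen. Before the turn H8···O15 of compound Q is 2.1 Å, at the saddle point 3.7 Å, after the turn 3.4 Å. The second minimum of compound Q sits 1.2 kcal/mol above the first, and that end state faces a return barrier of compound Q of 14.9 kcal/mol. A word on the source of these energies comes here. OrbMol v2 was trained to match ωB97M-V/def2-TZVPD. Put the molecules side by side. From compound P to compound Q the barrier goes up by 5.8 kcal/mol. Keep the drawings in front of you as you read that figure. The molecules differ in more than the groups beside the axis. A last note concerns the paths themselves. Each molecule has one located transition state here, and others may exist.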